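I start with what is drawn. In `Fc1ccccc1[C@:7]12[CH:9]=[CH:2][C@H:11]([CH:3]=[CH:5]1)[CH2:10][CH2:4]2` the varied group sits on C7. C7 is a bridgehead. It is bonded to C9, C5 and C4, and its fourth bond goes to the 2-fluorophenyl group. The other bridgehead is C11, which carries one hydrogen and is bonded to C2, C3 and C10. Three two-carbon bridges join C7 and C11. C9 and C2 make one, C5 and C3 make another, and both of these are drawn as double bonds. C4 and C10 make the third, and that one is saturated.

Which bonds must go? The whole step is `Fc1ccccc1[C@:7]12[CH:9]=[CH:2][C@H:11]([CH:3]=[CH:5]1)[CH2:10][CH2:4]2>>Fc1ccccc1-[c:7]1[cH:9][cH:2][cH:11][cH:3][cH:5]1.[CH2:10]=[CH2:4]`. Two bonds break: C7-C4 and C11-C10. C10-C4 rises to a double bond and leaves as `C=C`. The six carbons left behind, C7, C9, C2, C11, C3 and C5, end up as a benzene ring in `Fc1ccccc1-[c:7]1[cH:9][cH:2][cH:11][cH:3][cH:5]1`. C7-C9, C7-C5, C2-C11 and C11-C3 gain double-bond character. The varied group stays on C7 throughout. C11 keeps its hydrogen in all six members.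

Now the groups, one by one. The 2-fluorophenyl group has a fluorine on the ring carbon next to the one bound to C7. The 4-cyanophenyl group in `N#Cc1ccc([C@:7]23[CH:5]=[CH:3][C@H:11]([CH:2]=[CH:9]2)[CH2:10][CH2:4]3)cc1` has its cyano group opposite the attachment. The 2-furyl group in `c1coc([C@:7]23[CH:5]=[CH:3][C@H:11]([CH:2]=[CH:9]2)[CH2:10][CH2:4]3)c1` is a five-membered ring with one oxygen, bound to C7 through the carbon next to that oxygen. The pentafluorophenyl group in `Fc1c(F)c(F)c([C@:7]23[CH:5]=[CH:3][C@H:11]([CH:2]=[CH:9]2)[CH2:10][CH2:4]3)c(F)c1F` has fluorine on all five free ring carbons, two of them next to the attachment. The dimethoxymethyl group in `COC(OC)[C@:7]12[CH:9]=[CH:2][C@H:11]([CH:3]=[CH:5]1)[CH2:10][CH2:4]2` has no ring: a saturated carbon on C7 carries two methoxy groups and a hydrogen. The 4-chlorophenyl group in `Clc1ccc([C@]23C=C[C@H](C=C2)CC3)cc1` has its chlorine opposite the attachment. So I have four benzene rings, one five-membered ring and one saturated carbon. Five of the six groups attach through a ring carbon.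

I turn to what a forecaster made of the structures alone. The forecaster reasoned that electron density from the two breaking bonds would flow into the forming ring. It reasoned that a group able to take up that density would ease the transition state against a reactant with a saturated C7. It argued that a large group at the bridgehead would find relief as C7 flattened, and that this would pull the barrier down further. The forecaster judged that the pentafluorophenyl member would have the lowest barrier as the strongest acceptor with the most to relieve at the bridgehead. It expected that the 4-cyanophenyl member would come next as a strong conjugated acceptor. It expected that the 2-fluorophenyl member would come third for relief at the ortho position and a mild pull on electrons. It thought that the 4-chlorophenyl member would come fourth as a weaker acceptor with nothing at the ortho position to relieve. It thought that the 2-furyl member would come fifth for being small and rich in electrons. The forecaster expected that the dimethoxymethyl member would stand highest for want of any conjugation with the forming ring.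

Now the barriers. I fix the convention: barriers are counted from the reactant at its lowest located minimum; unless something else is named they are given in electronic energy, in the gas phase, at ωB97M-V/def2-TZVP//B3LYP-D3(BJ)/def2-SVP. The blind forecast that the barriers would rise in the order the pentafluorophenyl member, the 4-cyanophenyl member, the 2-fluorophenyl member, the 4-chlorophenyl member, the 2-furyl member and the dimethoxymethyl member does not hold: in rising order of the barrier in electronic energy above the reactant at its lowest located minimum at ωB97M-V/def2-TZVP//B3LYP-D3(BJ)/def2-SVP in the gas phase: the 2-furyl member, 32.6 kcal/mol; the 4-chlorophenyl member, 33.8 kcal/mol, and the 4-cyanophenyl member, 34.0 kcal/mol, and the pentafluorophenyl member, 34.0 kcal/mol, and the 2-fluorophenyl member, 34.1 kcal/mol, and the dimethoxymethyl member, 34.8 kcal/mol, about the same. The span comes to a range of 2.2 kcal/mol between the lowest and the highest value of the barrier in electronic energy above the reactant at its lowest located minimum at ωB97M-V/def2-TZVP//B3LYP-D3(BJ)/def2-SVP in the gas phase in the series.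

What else changes from member to member? I ask about one quantity at a time. The reaction energy comes next. I begin with a reaction energy of -1.3 kcal/mol in electronic energy between the separate, relaxed molecules of the two sides at ωB97M-V/def2-TZVP//B3LYP-D3(BJ)/def2-SVP in the gas phase for the 2-fluorophenyl member. Beside it stands a reaction energy of -1.7 kcal/mol in electronic energy between the separate, relaxed molecules of the two sides at ωB97M-V/def2-TZVP//B3LYP-D3(BJ)/def2-SVP in the gas phase for the 4-cyanophenyl member. Then I note a reaction energy of -2.1 kcal/mol in electronic energy between the separate, relaxed molecules of the two sides at ωB97M-V/def2-TZVP//B3LYP-D3(BJ)/def2-SVP in the gas phase for the 2-furyl member. Then comes a reaction energy of -2.7 kcal/mol in electronic energy between the separate, relaxed molecules of the two sides at ωB97M-V/def2-TZVP//B3LYP-D3(BJ)/def2-SVP in the gas phase for the pentafluorophenyl member. Next stands a reaction energy of 0.9 kcal/mol in electronic energy between the separate, relaxed molecules of the two sides at ωB97M-V/def2-TZVP//B3LYP-D3(BJ)/def2-SVP in the gas phase for the dimethoxymethyl member. I add a reaction energy of -1.9 kcal/mol in electronic energy between the separate, relaxed molecules of the two sides at ωB97M-V/def2-TZVP//B3LYP-D3(BJ)/def2-SVP in the gas phase for the 4-chlorophenyl member.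

Now the geometry at the saddle point. C7-C4 is the breaking bond on the carbon with the varied group. In rising order of the length of C7-C4 at the transition state: the dimethoxymethyl member, 2.11 Å; the 2-fluorophenyl member, 2.16 Å, and the 2-furyl member, 2.16 Å, and the 4-chlorophenyl member, 2.16 Å, and the 4-cyanophenyl member, 2.17 Å, and the pentafluorophenyl member, 2.18 Å, about the same. The other breaking bond is C11-C10, on the carbon with the hydrogen. In rising order of the length of C11-C10 at the transition state: the pentafluorophenyl member, 2.00 Å, and the 2-furyl member, 2.01 Å, and the 4-cyanophenyl member, 2.01 Å, and the 2-fluorophenyl member, 2.02 Å, and the 4-chlorophenyl member, 2.02 Å, about the same; the dimethoxymethyl member, 2.09 Å. I read two members bond by bond. C7-C4 at the transition state of the dimethoxymethyl member, 2.11 Å, and C11-C10, 2.09 Å, are about the same. C7-C4 at the transition state of the pentafluorophenyl member, 2.18 Å, is longer than C11-C10, 2.00 Å.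

How far has each bond come? Bond orders can answer that. Bond orders are Wiberg bond orders in the IAO basis, at B3LYP-D3(BJ)/def2-SVP. I take the pairs one at a time. C7-C4 stands at 50% of its change in bond order at the transition state of the dimethoxymethyl member, and C11-C10 stands at 49% of its change in bond order. At the transition state of the dimethoxymethyl member, C7-C4 and C11-C10 are about equally far along. Now a second pair. C7-C4 stands at 53% of its change in bond order at the transition state of the pentafluorophenyl member, and C11-C10 stands at 44% of its change in bond order. And a third. C7-C4 stands at 53% of its change in bond order at the transition state of the 2-furyl member, and C11-C10 stands at 44% of its change in bond order. Where does the saddle point stand on the path? The transition state is central in all six members.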